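The forecaster thought of two linear molecules in this drawing, both of which would have to bend: `COC(=O)[N:8]=[N+:3]=[N-:9].C[C:4]#[C:2]C1CCC1>>COC(=O)[n:8]1[n:3][n:9][c:4](C)[c:2]1C1CCC1`. The step drawn here, read from left to right, is a 1,3-dipolar cycloaddition of an azide to an alkyne. Partner A is `COC(=O)[N:8]=[N+:3]=[N-:9]`, which bears N3, N8 and N9, and partner B is `C[C:4]#[C:2]C1CCC1`, which bears C2 and C4.

I read the drawing before anything else. N8 carries the ester group. N3 sits between N8 and N9. C2 carries the cyclobutyl ring, and C4 carries the methyl group. Two bonds form, N8-C2 and N9-C4. The product is a five-membered ring. I commit to that reading and move on.

Now I follow the forecaster's thread, step by step. The forecaster reasoned that the ester group would withdraw electron density from the azide. From that, the forecaster mistook N8 for the electrophilic end, which in an azide is the terminal nitrogen, here N9. The two alkyl groups should make the alkyne electron-rich. The forecaster expected the filled orbital of the alkyne to feed the empty orbital of the azide. On that mistaken view of N8, contact should then come between N8 and the alkyne carbon C2. The forecaster concluded that N8-C2 would be the shorter of the forming bonds and that N9-C4 would be the longer one. It guessed a figure for each length.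

The barrier comes next in that thread. The bending of both partners should cost energy. The ester group should ease that cost somewhat. The two alkyl ends of the alkyne should add a little to it. The forecaster judged these against each other and guessed one figure for the barrier. The forecaster pictured slightly bent molecules still apart at the saddle point. So the transition state should be early.

I turn to the calculation now. The path runs in one stage. I take the geometry before any energy. The optimised structure has N8-C2 at 2.30 Å at the transition state. The forecast of 2.15 Å for N8-C2 came out 0.15 Å too short, which counts as a hit. The other new bond stands as N9-C4 at 2.10 Å. The forecast of 2.30 Å for N9-C4 came out 0.20 Å too long. The guess that N8-C2 would be the shorter of the forming bonds did not hold.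

One convention before I go on: by bond order is meant the Wiberg bond order in the IAO basis, by charge the IAO charge, at B3LYP-D3(BJ)/def2-SVP. The new bonds stand at a bond order of 0.22 for N8-C2 at the transition state and a bond order of 0.33 for N9-C4. The two old bonds stand at a bond order of 2.15 for N3-N9 and a bond order of 2.43 for C2-C4. How far along is each new bond? N8-C2 stands at 19% of its change in bond order, and N9-C4 stands at 26% of its change in bond order. The two forming bonds have made 22% of their change in bond order on average, and I note a synchronicity of 0.84 at the transition state. On the look of the saddle point, the blind forecast that the transition state would be early holds: the saddle point is early.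

Energies remain. Unless the sentence names something else, read every energy as electronic energy at M06-2X/def2-TZVP on geometries from B3LYP-D3(BJ)/def2-SVP in the gas phase and every barrier as measured from the separated molecules. The whole step comes with a -61.2 kcal/mol reaction energy at M06-2X/def2-TZVP//B3LYP-D3(BJ)/def2-SVP in the gas phase, in electronic energy, between the separate, relaxed molecules of the two sides. Now I take the climb apart. The electronic distortion energy of partner B at B3LYP-D3(BJ)/def2-SVP in the gas phase, 8.8 kcal/mol, is smaller than that of partner A, 22.6 kcal/mol. The 22.6 kcal/mol of electronic energy to distort partner A, the 8.8 kcal/mol of electronic energy to distort partner B and the electronic interaction energy of -18.6 kcal/mol between them add up to the barrier of 12.8 kcal/mol in electronic energy above the separated molecules at B3LYP-D3(BJ)/def2-SVP in the gas phase. One figure is still open, and I write it down as it stands. For the climb I commit to a barrier of 23.0 kcal/mol at M06-2X/def2-TZVP//B3LYP-D3(BJ)/def2-SVP in the gas phase, in electronic energy, above the separated molecules. The blind forecast of 24.0 kcal/mol for the barrier in electronic energy above the separated molecules at M06-2X/def2-TZVP//B3LYP-D3(BJ)/def2-SVP in the gas phase came out 1.0 kcal/mol too high, which counts as a hit.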